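`C1CC1[NH2+:5][BH3-:8].CC(C)[N:6]=[CH2:3]`

On the boron compound `[BH3-:8][NH2+:5]C1CC1`, N5 carries a cyclopropyl group, H5 sits on N5, and H8 sits on the neighbouring B8. The other partner has a carbon-nitrogen double bond, with C3 at the bare methylene end and N6 bearing the group that varies: isopropyl in `[CH2:3]=[N:6]C(C)C`, methoxymethyl in `[CH2:3]=[N:6]COC`. The change sits directly on N6, an atom that gains a bond, and one atom away from C3, which gains one too. The isopropyl group branches at the carbon on N6; the methoxymethyl group does not, and it holds an oxygen one carbon away from N6.

As drawn, the isopropyl member runs `C1CC1[NH2+:5][BH3-:8].CC(C)[N:6]=[CH2:3]>>C1CC1[NH:5][BH2:8].CC(C)[NH:6][CH3:3]`. H8 moves from B8 to C3 and H5 moves from N5 to N6: H8-C3 and H5-N6 form, B8-H8 and H5-N5 break, and C3-N6 drops to a single bond.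

The forecaster judged that hydride delivery to C3 would dominate the transition state. It reasoned that an oxygen one carbon away from N6 would draw electrons through the methylene and leave C3 a better hydride acceptor. The forecaster thought that the isopropyl group would push electrons the other way and make N6 a slightly better proton acceptor. The unbranched methoxymethyl group should also leave a little more room around the forming H5-N6 bond. The forecaster concluded that the methoxymethyl member would have the lower barrier, and it guessed a figure for the gap.

What follows is electronic energy at ωB97M-V/def2-TZVP on geometries from B3LYP-D3(BJ)/def2-SVP in the gas phase, with each barrier counted from the separated molecules, wherever nothing else is named. Concerning the direction, the blind forecast that the methoxymethyl member would have the lower barrier holds: the barrier in electronic energy above the separated molecules at ωB97M-V/def2-TZVP//B3LYP-D3(BJ)/def2-SVP in the gas phase for the isopropyl member, 13.1 kcal/mol, is higher than that for the methoxymethyl member, 10.2 kcal/mol. In the calculation, the barrier in electronic energy above the separated molecules at ωB97M-V/def2-TZVP//B3LYP-D3(BJ)/def2-SVP in the gas phase of the methoxymethyl member lies 2.9 kcal/mol below that of the isopropyl member. The blind forecast of 1.5 kcal/mol for the gap by which the methoxymethyl member would lie below the other, both barriers taken in electronic energy above the separated molecules at ωB97M-V/def2-TZVP//B3LYP-D3(BJ)/def2-SVP in the gas phase, came out 1.4 kcal/mol too small, which counts as a hit.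

Now the transition states, starting at N6, where the group stands. Charges are IAO charges and bond orders are Wiberg bond orders in the IAO basis, at B3LYP-D3(BJ)/def2-SVP. At the transition state of the methoxymethyl member, H5-N5 and H5-N6 are about equally far along. Turning to H8, B8-H8 and H8-C3 are about equally far along at the transition state of the methoxymethyl member. The other member comes next: at the transition state of the isopropyl member, H5-N6, H8-C3, H5-N5 and B8-H8 are about equally far along. The transition state is early in both members. The two members are about the same in the mean share of their change in bond order that the four forming and breaking bonds have made, the charge on H5, the charge on N5, the charge on B8, the charge on H8 and the charge on C3, all at the transition state. On N6 itself, the charge on N6 at the transition state of the methoxymethyl member, -0.41 e, is more negative than that at the transition state of the isopropyl member, -0.38 e.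

How evenly do the bonds change? The isopropyl member shows a synchronicity of 0.98 at the transition state of the isopropyl member, and the methoxymethyl member shows a synchronicity of 0.93 at the transition state of the methoxymethyl member. As for where the step ends, the reaction energy in electronic energy between the separate, relaxed molecules of the two sides at ωB97M-V/def2-TZVP//B3LYP-D3(BJ)/def2-SVP in the gas phase for the methoxymethyl member, -31.7 kcal/mol, is lower than that for the isopropyl member, -29.5 kcal/mol. One closing look at the barriers: the barrier in electronic energy above the separated molecules at B3LYP-D3(BJ)/def2-SVP in the gas phase for the isopropyl member, 4.7 kcal/mol, is higher than that for the methoxymethyl member, 2.1 kcal/mol.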